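Which bonds have to be made and broken in `COc1cccc([C:6]#[N+:2][CH-:4][C:9](C)=[CH2:7])c1>>COc1cccc([C:6]2=[N:2][CH:4]=[C:9](C)[CH2:7]2)c1`, and what stands on each side?

The step drawn here, read from left to right, is a 1,5-electrocyclisation of a C-vinyl nitrile ylide.

The bond to be made is C6-C7, the one bond on the right with no counterpart on the left. Every bond drawn on the left has a counterpart on the right, so nothing breaks outright; elsewhere the change lies in the drawn multiplicity of bonds. C9-C7, a double bond on the left, drops to a single bond. C4-C9, a single bond on the left, rises to a double bond. C6-N2 is drawn triple on the left and double on the right. On the left stands one open-chain molecule with two formal charges: plus on N2 and minus on C4, a carbon that carries one hydrogen. C6 and C7 are the two ends of that chain. C6 bears an aryl ring with a methoxy group in the meta position, C7 is a methylene end, and C9, the carbon beside it, carries a methyl group. On the right stands one neutral molecule, built on a five-membered ring with one nitrogen atom in it.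

Throughout this class one molecule becomes another; a reaction energy here is the product side's energy less the reactant side's, taken between the reactant and the product, each at its lowest located minimum; everything here is at B3LYP-D3(BJ)/def2-SVP in the gas phase, the geometries and harmonic frequencies too; free energies are for ideal gases at 298.15 K, each species at 1 atm. A correction of +4.2 kcal/mol leads from this step's reaction energy of -43.5 kcal/mol in electronic energy to -39.3 kcal/mol in free energy. The correction splits into +1.1 kcal/mol from zero-point energy and thermal enthalpy and +3.1 kcal/mol from the entropy term. Across all classes, over 14,077 computed steps in which one molecule becomes another (none larger than 26 non-hydrogen atoms), 0.0 kcal/mol is the median correction, and from -1.7 kcal/mol to +2.8 kcal/mol lie four in five; for a step whose class is not counted, that gives: the electronic reaction energy as it stands, margin 2.8 kcal/mol. In this one class 99 steps are counted: median correction +3.4 kcal/mol, four fifths of them between +2.6 kcal/mol and +4.0 kcal/mol; the step told here stands over that range. The finer rule puts the reaction energy in free energy of a further step of the class at its electronic reaction energy plus 3.4 kcal/mol, margin 0.8 kcal/mol, as far as that range reaches from the median; the margins told here describe the correction's spread, not the reaction energy's accuracy. On this step the coarser rule adds nothing: -43.5 kcal/mol against -39.3 kcal/mol computed, 4.2 kcal/mol apart, outside the coarser rule's margin of 2.8 kcal/mol. By the class's rule the estimate is -43.5 kcal/mol plus 3.4 kcal/mol, or -40.1 kcal/mol: a gap of 0.8 kcal/mol to the computed -39.3 kcal/mol, inside that rule's margin of 0.8 kcal/mol; the nearer estimate is the class's; since the class's margin is the longer side of the class's range, a step beyond the end nearer the median can still lie inside that margin. With the geometries unchanged, a better level, ωB97M-V/def2-TZVP, gives this step an electronic reaction energy of -51.1 kcal/mol.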